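Four atoms in a closed array: that was what the forecaster thought of on seeing the two molecules side by side. The forecaster reasoned that a carbon-carbon bond made while a carbon-oxygen bond is broken within so tight an arrangement would be geometrically costly and orbitally disfavoured. It expected a high barrier for this shape of process.

What do the drawn structures ask for? To name the molecules, partner A is `C=[CH:7][O:8]C`, which bears C7 and O8, and partner B is `[H]/N=C/[CH:2]=[CH2:1]`, which bears C1 and C2. The whole change is `[H]/N=C/[CH:2]=[CH2:1].C=[CH:7][O:8]C>>[H]/N=C/[CH:2]([CH2:1][O:8]C)[CH:7]=C`. C7-C2 forms, and O8-C1 forms as well. C7-O8 breaks. The methoxy group therefore ends on the terminal carbon of partner B, and the vinyl group ends on the carbon next to the imine.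

Could the substituents ease the climb? The forecaster thought that the lone pair on the oxygen would help the carbon-oxygen bond to stretch. It reasoned that the imine group should stabilise some negative charge on the carbon skeleton. The forecaster judged that the charge separation and the tight array would still leave the barrier high above the complex.

What would the saddle point look like? The forecaster pictured a new carbon-carbon contact that would be partly developed, and it pictured the departing carbon-oxygen bond as appreciably stretched. Bond making and bond breaking were expected to be in balance. The forecaster concluded that the transition state should be central, since both partial bonds would lie between their reactant and product values.

Now the geometry, bond by bond. In the optimised saddle point the reacting atoms form a ring of four atoms, with C7-C2 at 2.12 Å at the transition state. On this distance, the forecast of 2.15 Å for C7-C2 is 0.03 Å longer than the calculated value and counts as a hit.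

The bond that has to go comes next. The path starts with C7-O8 at 1.35 Å at the reactant end of the path, and the saddle point has C7-O8 at 1.63 Å at the transition state. The forecast of 1.95 Å for C7-O8 is 0.32 Å longer than the calculated value.

The third bond of the ring is the new link to oxygen. The calculation finds O8-C1 at 1.52 Å, against O8-C1 at 1.40 Å at the product end of the path.

How far has each bond come? A convention is needed here: by bond order is meant the Wiberg bond order in the IAO basis, by charge the IAO charge, at B3LYP-D3(BJ)/def2-SVP. By that count, C7-C2 has covered 40% of the way to its product bond order at the transition state, and C7-O8 has covered 42% of the way to its product bond order. For the oxygen's new bond, O8-C1 has covered 78% of the way to its product bond order. Over all of them, on average the three forming and breaking bonds stand at 54% of their change in bond order. Where the saddle point lies on the path: the blind forecast that the transition state would be central holds: the saddle point is central.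

How high is the climb? For what comes now, energies are given in electronic energy at ωB97M-V/def2-TZVP//B3LYP-D3(BJ)/def2-SVP in the gas phase, unless something else is named, and a barrier is counted from the complex of the two partners. The two ends of the path are separated by a -13.6 kcal/mol reaction energy in electronic energy between the minima at the two ends of the path at ωB97M-V/def2-TZVP//B3LYP-D3(BJ)/def2-SVP in the gas phase. The geometry's own level yields a barrier of 60.6 kcal/mol in electronic energy above the complex of the two partners at B3LYP-D3(BJ)/def2-SVP in the gas phase. The reference value is a barrier of 62.7 kcal/mol in electronic energy above the complex of the two partners at ωB97M-V/def2-TZVP//B3LYP-D3(BJ)/def2-SVP in the gas phase. Set against that number, the blind forecast of 50.0 kcal/mol for the barrier in electronic energy above the complex of the two partners at ωB97M-V/def2-TZVP//B3LYP-D3(BJ)/def2-SVP in the gas phase lies 12.7 kcal/mol under the calculated value.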